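Start with what sits on the reacting atoms. In `C1CC1[N+:6](=[CH2:4])[O-:3]`, C4 is a bare methylene end, and N6 carries the cyclopropyl group beside O3. In `C[C:2]1=[C:8](C)C(=O)OC1=O`, C2 and C8 share a double bond, and each carries a methyl group and a carbonyl carbon of the five-membered anhydride ring. What do you get when the two meet? The step as drawn is `C1CC1[N+:6](=[CH2:4])[O-:3].C[C:2]1=[C:8](C)C(=O)OC1=O>>C[C@:2]12C(=O)OC(=O)[C@@:8]1(C)[O:3][N:6](C1CC1)[CH2:4]2`. The step drawn here, read from left to right, is a 1,3-dipolar cycloaddition of a nitrone to an alkene. Two bonds form, C4-C2 and O3-C8, and the reacting atoms make a ring of five atoms at the transition state. C2-C8 and C4-N6 each drop to a single bond.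

What barrier would you guess from the drawing alone? The forecaster reasoned that carbonyl groups on both alkene carbons would give a favourable orbital match with the nitrone. Two methyl groups on the alkene should work against the approach, and two new quaternary centres would have to form. The forecaster judged that these effects would fix the barrier between them. The forecaster reasoned that trading two pi bonds for two sigma bonds would make the step run downhill. It also expected the lost conjugation between the alkene and its carbonyls to trim that gain.

How high is the barrier, then? The setting, unless another is named: electronic energy, ωB97M-V/def2-TZVP//B3LYP-D3(BJ)/def2-SVP, the gas phase, with a barrier measured from the separated molecules. This step's numbers are for its exo transition state. The calculation gives a barrier of 12.2 kcal/mol at ωB97M-V/def2-TZVP//B3LYP-D3(BJ)/def2-SVP in the gas phase, in electronic energy, above the separated molecules. The blind forecast of 15.0 kcal/mol for the barrier in electronic energy above the separated molecules at ωB97M-V/def2-TZVP//B3LYP-D3(BJ)/def2-SVP in the gas phase turned out 2.8 kcal/mol too high.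

Now change the kind of energy. With zero-point energy you reach a barrier of 13.9 kcal/mol at ωB97M-V/def2-TZVP//B3LYP-D3(BJ)/def2-SVP in the gas phase, in electronic energy with zero-point energy, above the separated molecules. Enthalpy brings a barrier of 13.2 kcal/mol at ωB97M-V/def2-TZVP//B3LYP-D3(BJ)/def2-SVP in the gas phase, in enthalpy, above the separated molecules. And what is the free energy of activation? It is the thermodynamic price of reaching the saddle point from the reactants, at a set temperature and concentration. The harmonic treatment gives a barrier of 27.3 kcal/mol at ωB97M-V/def2-TZVP//B3LYP-D3(BJ)/def2-SVP in the gas phase, in free energy (harmonic, 1 atm), above the separated molecules. Treat the low modes differently and you read a barrier of 27.7 kcal/mol at ωB97M-V/def2-TZVP//B3LYP-D3(BJ)/def2-SVP in the gas phase, in free energy (low modes after Grimme, 1 atm), above the separated molecules. Change the standard state and the harmonic figure is a barrier of 25.5 kcal/mol at ωB97M-V/def2-TZVP//B3LYP-D3(BJ)/def2-SVP in the gas phase, in free energy (harmonic, 1 M), above the separated molecules. On that same standard state, the low-mode treatment brings a barrier of 25.8 kcal/mol at ωB97M-V/def2-TZVP//B3LYP-D3(BJ)/def2-SVP in the gas phase, in free energy (low modes after Grimme, 1 M), above the separated molecules.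

Next, keep the geometries and swap the method. Level after level on the same structures (the saddle point and the minima on both sides, from B3LYP-D3(BJ)/def2-SVP), the barrier in electronic energy above the separated molecules in the gas phase reads 7.3 kcal/mol at B3LYP-D3(BJ)/def2-SVP, 7.4 kcal/mol at B3LYP-D3(BJ)/6-31G(d), 11.6 kcal/mol at ωB97X-D/6-311+G(d,p), 8.1 kcal/mol at ωB97X-D/def2-SVP and 12.2 kcal/mol at ωB97M-V/def2-TZVP. Take the shifts one at a time. In electronic energy in the gas phase, the change from B3LYP-D3(BJ)/def2-SVP to B3LYP-D3(BJ)/6-31G(d)//B3LYP-D3(BJ)/def2-SVP moves the barrier, counted from the separated molecules, by 0.1 kcal/mol: the two values count as about the same. In electronic energy in the gas phase, the change from B3LYP-D3(BJ)/def2-SVP to ωB97X-D/def2-SVP//B3LYP-D3(BJ)/def2-SVP moves the barrier, counted from the separated molecules, by 0.8 kcal/mol: the two values count as about the same. In electronic energy in the gas phase, the change from B3LYP-D3(BJ)/def2-SVP to ωB97X-D/6-311+G(d,p)//B3LYP-D3(BJ)/def2-SVP raises the barrier, counted from the separated molecules, by 4.3 kcal/mol.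

Where does the step lead? The path ends with a -17.3 kcal/mol reaction energy at ωB97M-V/def2-TZVP//B3LYP-D3(BJ)/def2-SVP in the gas phase, in electronic energy, between the minima at the two ends of the path. The geometry's own level shows a -9.5 kcal/mol reaction energy at B3LYP-D3(BJ)/def2-SVP in the gas phase, in electronic energy, between the minima at the two ends of the path. The separated species give a -31.1 kcal/mol reaction energy at ωB97M-V/def2-TZVP//B3LYP-D3(BJ)/def2-SVP in the gas phase, in electronic energy, between the separate, relaxed molecules of the two sides. The blind forecast of -24.0 kcal/mol for the reaction energy in electronic energy between the separate, relaxed molecules of the two sides at ωB97M-V/def2-TZVP//B3LYP-D3(BJ)/def2-SVP in the gas phase turned out 7.1 kcal/mol too high.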